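Question: how does the fragmentation `C[C:3](=O)[N:1](C)[CH:8](C)CO>>C/[N:1]=[C:8](\C)CO.C[CH:3]=O` run along its computed path, where does its transition state lie, and how high is the climb?

Start with what the drawn structures show. The reactant `C[C:3](=O)[N:1](C)[CH:8](C)CO` is an amide in which the nitrogen N1 carries three carbon groups: the acetyl carbon C3, a methyl group, and the carbon C8. C3 bears a methyl group and the carbonyl oxygen. C8 bears a methyl group, a hydroxymethyl group and the hydrogen H8. The products are the imine `C/[N:1]=[C:8](\C)CO` and the aldehyde `C[CH:3]=O`. Reading one side against the other, C8-H8 breaks, N1-C3 breaks, and C3-H8 forms. The bond C8-N1 rises to a double bond. H8 thus travels from C8 to C3, and the reacting atoms N1, C3, H8 and C8 close a ring of four atoms at the transition state.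

What would one expect from the structures alone? The forecaster reasoned that a hydrogen shift through so small a ring would be geometrically and electronically costly, and that the stabilisation of the amide would be given up on the way. It reasoned that the conversion of an amide into an imine and an aldehyde should cost energy overall. From both points the forecaster concluded that the barrier should be high and that the transition state should lie toward the product side. On the sequence, the forecaster argued that C3 could accept H8 only once it had become acylium-like, so that N1-C3 would have to lengthen before C8-H8 gives way. The forecaster pictured a single transition state with no intermediate, so the path was expected to run in one stage.

Now the calculation, with two conventions set down beforehand. On energies, unless something else is named, an energy here is an electronic energy at B3LYP-D3(BJ)/def2-SVP in the gas phase, and a barrier is counted from the minimum at the reactant end of the path. On the electronic descriptors, the charges are IAO charges and the bond orders are of Wiberg's kind, in the IAO basis.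

Look at the three bonds around H8 and C3 at a point in the opening part of the stretch: at 26% of the stretch of the path in which the bonds change the electronic energy at B3LYP-D3(BJ)/def2-SVP in the gas phase is 17.4 kcal/mol above the minimum at the reactant end of the path, with C3-H8 at 2.16 Å (bond order 0.01), C8-H8 at 1.10 Å (0.92), N1-C3 at 1.44 Å (0.97). The next thing to look at is the place where H8 stands between its two carbons and where N1 and C3 have moved apart. That is the top of the profile: at 79% of that stretch the energy is 77.8 kcal/mol, with C3-H8 at 1.28 Å (bond order 0.51), C8-H8 at 1.47 Å (0.32), N1-C3 at 1.85 Å (0.48).

As to the position of the saddle point, the blind forecast that the transition state would be late holds: judged by how far the bond changes have come, the transition state is late.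

How do the breaking amide bond and the new bond to hydrogen relate? In the computed profile along the path N1-C3 and C3-H8 change together. For the amide bond against the bond from C8 to its hydrogen, the blind forecast that N1-C3 would change before C8-H8 along the path is one that the printed bond orders lean against: they put C8-H8 ahead at the top of the profile, though not by enough on every measure for a firm call. The forecast that the path would run in one stage holds: along the path the bonds change in one stage.

What remains is the height. The path itself has a barrier in electronic energy above the minimum at the reactant end of the path at B3LYP-D3(BJ)/def2-SVP in the gas phase that comes to 77.8 kcal/mol. A single-point refinement on the same geometries yields a barrier in electronic energy above the minimum at the reactant end of the path at ωB97M-V/def2-TZVP//B3LYP-D3(BJ)/def2-SVP in the gas phase that comes to 80.2 kcal/mol. Regarding the height, the blind forecast of 62.0 kcal/mol for the barrier in electronic energy above the minimum at the reactant end of the path at B3LYP-D3(BJ)/def2-SVP in the gas phase came out 15.8 kcal/mol too low.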